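`[CuH:4]<-1<-2(<-[CH:1](CN([C@@H]3CCc4c3cccc4)C3=CC(=O)c4ccccc43)=[CH2:3]2)<-[P](CC[P]1(C)C)(C)C`

Next to Cu4 sit the hydride H4, the alkene C1-C3 held side-on, and the phosphorus atoms of a chelate. Here is the whole step: `[CuH:4]<-1<-2(<-[CH:1](CN([C@@H]3CCc4c3cccc4)C3=CC(=O)c4ccccc43)=[CH2:3]2)<-[P](CC[P]1(C)C)(C)C>>[Cu:4]<-1(<-[P](C)(C)CC[P]1(C)C)[CH2:3][CH2:1]CN([C@H]1c2c(cccc2)CC1)C1=CC(c2ccccc21)=O`. At the start Cu4 carries bis(dimethylphosphino)ethane. The alkene is a terminal one. C3 is its bare methylene end, and C1 carries a methylene leading to a nitrogen with two ring groups on it. One is an indanyl group, a benzene ring fused to a saturated carbocycle, attached through a stereocentre. The other is an indenone, a benzene ring fused to an unsaturated ring that holds the ketone, with the nitrogen on the ring alkene. Neither ring group touches Cu4 in the drawing.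

Which alkene carbon takes H4? The step is the shift of a hydride from copper to the inner carbon of a bound alkene. On the product side, C3 sits on Cu4 as a copper alkyl, and C1 has become a methylene in the chain to the nitrogen. The chelate and both ring groups come through the step intact in the drawing. In the drawing C1-H4 forms while Cu4-H4 and Cu4-C1 break.

What about the opposite addition across the alkene? The direction of addition was set by the drawing and not found by the calculation, and the direction with Cu4 on C1 is not told here. Does H4 go somewhere else first, say to the ketone of the indenone? Whether the hydride would take another group of the molecule first was not examined. And where does the starting complex come from? This is a single step of the cycle, from a complex treated as formed. Which spin state are we on? All three points were computed with paired spins, as a singlet.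

Now for the walk itself. OrbMol v2 (a neural network potential) gave both geometries and energies; the potential was trained to reproduce ωB97M-V/def2-TZVPD, and a small network, taught at that level on copper hydride insertions that leave copper on the inner carbon and on like steps at other metals, but on none that leave copper on the end carbon, corrected both geometries and energies.

Take the copper side first, with the hydride and the alkene carbon that receives it. In the first minimum Cu4-H4 is 1.59 Å, at the saddle point 1.63 Å. In the first minimum Cu4-C1 is 2.18 Å, at the saddle point 2.09 Å. Then the organic side: what happens to the alkene, and how far has H4 travelled by the saddle? C1-C3 is 1.36 Å in the first minimum and 1.42 Å at the transition state. C1-H4 measures 1.65 Å at the saddle. For the copper alkyl, the notes stop at the drawing. No bond lengths are given for the end, as too few were checked.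

On to the energy profile. Barriers are counted from the first minimum, in gas-phase electronic energy. The step takes a climb of 11.8 kcal/mol to the saddle point. A single initial conformer stands behind the barrier. Counted from the start, the final form is 13.9 kcal/mol lower. The copper alkyl then faces a return barrier of 25.7 kcal/mol. Zero-point energy is missing from the electronic energies, while a hydrogen moves in this step.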